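Start with the two partners as drawn. In `[CH:8]#[N+:4][CH2-:7]` three heavy atoms make a short chain: C8 carries one hydrogen and a triple bond to N4, N4 carries the formal plus charge, and C7 at the far end is a methylene carbon with the formal minus charge. No substituent hangs on either end of that chain. The other partner is `c1ccc(C[CH:6]=[CH2:5])cc1`, a terminal alkene. C5 is the bare methylene end, with two hydrogens and C6 as its one carbon neighbour. C6 carries one hydrogen and the benzyl group, whose methylene links it to the phenyl ring. The alkene has two different ends, and the three-atom chain has two different carbon ends as well.

A ring can close in two ways, depending on which end meets which. On path 1, C8-C5 forms and C7-C6 forms: `[CH:8]#[N+:4][CH2-:7].c1ccc(C[CH:6]=[CH2:5])cc1>>c1ccc(C[C@@H:6]2[CH2:7][N:4]=[CH:8][CH2:5]2)cc1`. On path 2, C8-C6 forms and C7-C5 forms: `[CH:8]#[N+:4][CH2-:7].c1ccc(C[CH:6]=[CH2:5])cc1>>c1ccc(C[C@H:6]2[CH:8]=[N:4][CH2:7][CH2:5]2)cc1`. On both paths C5-C6 drops to a single bond and C8-N4 drops from a triple to a double bond. Path 1 puts the benzyl-bearing carbon next to the methylene C7 and gives `[CH:8]1=[N:4][CH2:7][C@@H:6](Cc2ccccc2)[CH2:5]1`. Path 2 puts that carbon next to C8 and gives `C1=NCC[C@H]1Cc1ccccc1`. Both drawn products are five-membered rings with one carbon-nitrogen double bond and a benzyl group on a saturated ring carbon. They are isomers, told apart by where the benzyl group stands relative to the double bond.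

What would one expect from these drawings alone? The forecaster reasoned, probably mistakenly, that the filled orbital of the three-atom partner would be concentrated on the carbanion carbon C7; that orbital is usually held to have its larger lobe on C8. The forecaster thought that both frontier orbitals of the alkene would have their larger lobe on C5. From those premises it argued that matching large lobe to large lobe would ask C7 to bond to C5. The forecaster also judged that the bare C5 would suit that bond better than the benzyl-bearing C6. It argued that path 1 would waste the best overlap on the substituted carbon. It judged that the two ring products would be too close in stability to override this. The forecaster reasoned that the alkene would have no strong polarizing group to make the preference large. The forecaster expected that path 2 would have the lower barrier.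

The level is ωB97M-V/def2-TZVP//B3LYP-D3(BJ)/def2-SVP in the gas phase, the energies are given in electronic energy and a barrier is counted from the separated molecules, unless something else is named. The blind forecast that path 2 would have the lower barrier holds: the barrier in electronic energy above the separated molecules at ωB97M-V/def2-TZVP//B3LYP-D3(BJ)/def2-SVP in the gas phase on path 1, 8.7 kcal/mol, is higher than that on path 2, 7.2 kcal/mol. As for the size of the gap, the blind forecast of 2.0 kcal/mol for the gap by which path 2 would lie below the other, both barriers taken in electronic energy above the separated molecules at ωB97M-V/def2-TZVP//B3LYP-D3(BJ)/def2-SVP in the gas phase, came out 0.5 kcal/mol too large, which counts as a hit. Path 2 is favoured over path 1, of the paths computed, and the barrier in electronic energy above the separated molecules at ωB97M-V/def2-TZVP//B3LYP-D3(BJ)/def2-SVP in the gas phase of path 1 lies 1.5 kcal/mol above that of path 2.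

Next come the rings that close at the end of each path. For these two products, the reaction energy in electronic energy between the separate, relaxed molecules of the two sides at ωB97M-V/def2-TZVP//B3LYP-D3(BJ)/def2-SVP in the gas phase on path 2, -76.4 kcal/mol, and that on path 1, -77.0 kcal/mol, are about the same.

What do the transition states look like? The charges are IAO charges and the bond orders are of Wiberg's kind, in the IAO basis, at B3LYP-D3(BJ)/def2-SVP. The transition state is early in both paths. Within each one the two new bonds can be compared directly. On path 1, C8-C5 and C7-C6 are about equally far along at the transition state of path 1. On path 2, C7-C5 and C8-C6 are about equally far along at the transition state of path 2. Setting the two structures side by side, the two paths are about the same in the mean share of their change in bond order that the two forming bonds have made, the charge on C8, the charge on C7 and the synchronicity, all at the transition state.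

The two alkene carbons remain to be compared. Path 1 has a charge of -0.29 e on C5 at the transition state of path 1 and a charge of -0.16 e on C6. Path 2 has a charge of -0.33 e on C5 at the transition state of path 2 and a charge of -0.13 e on C6.

A chemist who wants a second opinion on the barriers can look at one more pair of numbers. The barrier in electronic energy above the separated molecules at B3LYP-D3(BJ)/def2-SVP in the gas phase on path 2, 4.4 kcal/mol, is lower than that on path 1, 5.8 kcal/mol.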